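`C[N@H+:5](c1ccc(Cl)cc1)[BH3-:2].C[CH:1]=[O:6]`

What does a methyl group on C1, in place of a hydrogen, do to the barrier of this double hydrogen transfer and to its transition state?

Good question, and the place to begin is the drawing. The methyl member runs `C[N@H+:5](c1ccc(Cl)cc1)[BH3-:2].C[CH:1]=[O:6]>>C[N:5](c1ccc(Cl)cc1)[BH2:2].C[CH2:1][OH:6]`. The hydrogen member keeps the partner `[BH3-:2][N@H+:5](C)c1ccc(Cl)cc1` and has `[CH2:1]=[O:6]` where the methyl member has `C[CH:1]=[O:6]`. Read the labels with care: H2 leaves B2 for C1, and H5 leaves N5 for O6. Two bonds form, H2-C1 and H5-O6, and two break, B2-H2 and H5-N5. C1-O6 drops to a single bond. The group that differs stands on C1 itself, an atom that gains a bond. Two questions are now open: how high is the barrier in each member, and which of the four bonds looks different at the transition state?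

Take the barrier. The setting, unless another is named: electronic energy, ωB97M-V/def2-TZVP//B3LYP-D3(BJ)/def2-SVP, the gas phase, with a barrier measured from the separated molecules. From the hydrogen member to the methyl member the barrier in electronic energy above the separated molecules at ωB97M-V/def2-TZVP//B3LYP-D3(BJ)/def2-SVP in the gas phase goes up by 3.1 kcal/mol, from 2.6 kcal/mol to 5.7 kcal/mol.

Now the transition states. By bond order is meant the Wiberg bond order in the IAO basis, at B3LYP-D3(BJ)/def2-SVP. The transition state is early in both members. Begin at C1, where the group sits, with the new bond H2-C1, and keep the other three bonds beside it. The hydrogen member shows lengths of 1.41 Å for H5-O6 and 1.40 Å for H2-C1 and 1.12 Å for H5-N5 and 1.37 Å for B2-H2 at the transition state of the hydrogen member. The methyl member shows lengths of 1.35 Å for H5-O6 and 1.38 Å for H2-C1 and 1.15 Å for H5-N5 and 1.37 Å for B2-H2 at the transition state of the methyl member.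

What do the distances and shares of bond order say, bond by bond? The two members are about the same in the H2-C1 distance, the H5-N5 distance, the B2-H2 distance, the share of its change in bond order that H2-C1 has made, the share of its change in bond order that H5-N5 has made and the share of its change in bond order that B2-H2 has made, all at the transition state. Now turn to H5-O6, at the oxygen joined to C1. H5-O6 at the transition state of the methyl member, 1.35 Å, is shorter than that bond at the transition state of the hydrogen member, 1.41 Å. As for its bond order, H5-O6 stands at 24% of its change in bond order at the transition state of the hydrogen member, and H5-O6 stands at 29% of its change in bond order at the transition state of the methyl member.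

How does each member rank its own bonds? H2-C1 is further along than H5-O6 at the transition state of the hydrogen member, and at the transition state of the methyl member, H2-C1 is further along than H5-O6. H5-O6 and H5-N5 are about equally far along at the transition state of the hydrogen member, and H5-O6 and H5-N5 are about equally far along at the transition state of the methyl member.

Where does the step end? The reaction energy in electronic energy between the separate, relaxed molecules of the two sides at ωB97M-V/def2-TZVP//B3LYP-D3(BJ)/def2-SVP in the gas phase for the methyl member, -22.2 kcal/mol, is higher than that for the hydrogen member, -28.0 kcal/mol.

One pair of barriers remains: the barrier in electronic energy above the separated molecules at B3LYP-D3(BJ)/def2-SVP in the gas phase for the methyl member, -1.8 kcal/mol, is higher than that for the hydrogen member, -5.0 kcal/mol.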